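What could the forecaster see, and what not? It saw the drawn structures, the list of bonds that change, and the question. It saw nothing of the calculation. I start from the same place.

The reactant is `O=COCO`, with labels `[CH:5](=[O:8])[O:9][CH2:6][OH:4]`. I read off the connections. C5 carries H5 and O8 and is joined to O9. O9 is joined to C6. C6 carries the hydroxyl oxygen O4. Three products leave: `[C-:5]#[O+:8]`, `[CH2:6]=[O:9]` and `[OH2:4]`. That fixes the bookkeeping. O4-H5 forms. C5-H5 breaks. C6-O4 breaks. C5-O9 breaks. The atoms H5, C5, O9, C6 and O4 make a ring of five atoms. I commit to that and move on.

Now the forecaster's line of thought. The forecaster pictured a single cyclic passage in which the molecule would fall apart into three fragments. The forecaster reasoned that moving the hydrogen across a ring of five atoms would force a bent bridge. The forecaster argued that the formyl carbon-hydrogen bond should be costly to cleave. It reasoned that nothing would steer H5 toward O4 beforehand. The forecaster thought that a lone pair on O9 would help the loss of C6-O4, and that carbon monoxide would be a good fragment to release. On balance the forecaster expected the costs to outweigh that help in the barrier.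

On the geometry, the forecaster expected both breaking carbon-oxygen bonds to be stretched while still holding on. The forecaster reasoned that C5-O9 would have to lengthen while the hydrogen was only partway across. It thought that C6-O4 should stand a little closer than C5-O9, since O9 would be pushing in. The forecaster judged that making and breaking should be balanced, and guessed a central transition state.

Now the calculation. I begin with geometry. At the start the calculation gives a C6-O4 distance of 1.38 Å at the reactant end of the path and a C5-O9 distance of 1.35 Å. The hydrogen starts with a C5-H5 distance of 1.12 Å. At the saddle point it gives O4-H5 at 1.20 Å and C5-H5 at 1.40 Å and C6-O4 at 1.67 Å and C5-O9 at 1.86 Å at the transition state. For the two carbon-oxygen bonds, C6-O4 at the transition state, 1.67 Å, is shorter than C5-O9, 1.86 Å.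

How far has each bond changed? One convention is needed: charges are IAO charges and bond orders are Wiberg bond orders in the IAO basis, at B3LYP-D3(BJ)/def2-SVP. For the hydrogen, O4-H5 has covered 51% of the way to its product bond order at the transition state, and C5-H5 has covered 49% of the way to its product bond order. As the calculation has it, at the transition state, O4-H5 and C5-H5 are about equally far along. For the heavy-atom bonds, C6-O4 has covered 41% of the way to its product bond order at the transition state, and C5-O9 has covered 58% of the way to its product bond order. Over the whole set, on average the four forming and breaking bonds stand at 50% of their change in bond order. The calculation also gives a synchronicity of 0.94 at the transition state, and the path runs in one stage.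

What moves at the top? The saddle point has a single imaginary frequency of 1180i cm-1. In that mode O4-H5 makes up 49% of the stretching of the four forming and breaking bonds in the imaginary mode, and C5-H5 makes up 47% of the stretching of the four forming and breaking bonds in the imaginary mode.

What does H5 carry on the way? The calculation gives a charge of 0.08 e on H5 at the reactant end of the path and a charge of 0.27 e on H5 at the transition state.

Now the energy. The convention is this: energies are given in electronic energy at ωB97M-V/def2-TZVP//B3LYP-D3(BJ)/def2-SVP in the gas phase, unless something else is named, and a barrier is counted from the minimum at the reactant end of the path. The calculation gives a barrier of 57.5 kcal/mol in electronic energy above the minimum at the reactant end of the path at ωB97M-V/def2-TZVP//B3LYP-D3(BJ)/def2-SVP in the gas phase. For the ends of the path it gives a reaction energy of 18.3 kcal/mol in electronic energy between the minima at the two ends of the path at ωB97M-V/def2-TZVP//B3LYP-D3(BJ)/def2-SVP in the gas phase.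

I go through the verdicts one at a time. On the height, the blind forecast of 63.0 kcal/mol for the barrier in electronic energy above the minimum at the reactant end of the path at ωB97M-V/def2-TZVP//B3LYP-D3(BJ)/def2-SVP in the gas phase came out 5.5 kcal/mol too high. On the place of the saddle point along the path, the blind forecast that the transition state would be central holds: the transition state is central. On the bond to the hydroxyl oxygen, the blind forecast of 1.85 Å for C6-O4 at the transition state came out 0.18 Å too long. On the bond to the formyl carbon, the forecast of 1.90 Å for C5-O9 came out 0.04 Å too long, which counts as a hit.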